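Which bonds change between the labelled atoms in the reaction `CC(C)[N:5]=[N+:3]=[N-:9].C/[CH:1]=[CH:2]/C=O>>CC(C)[N:5]1[N:3]=[N:9][C@@H:2](C=O)[C@@H:1]1C`, and what do those atoms carry in the product?

The azide carries an isopropyl group on N5. Its chain of three nitrogens runs N5, N3, N9 and is drawn with double bonds N5-N3 and N3-N9, a formal positive charge on N3 and a formal negative charge on N9. N9 is the terminal nitrogen and bears no substituent. The other molecule is a four-carbon unsaturated aldehyde. C1 bears a methyl group and one hydrogen, C2 bears a formyl group and one hydrogen, and the methyl and formyl groups are drawn trans across the double bond C1-C2.

The step drawn here, read from left to right, is a 1,3-dipolar cycloaddition of an azide to an alkene.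

Five atoms react: N5, N3 and N9 of the azide, C1 and C2 of the aldehyde. The two ends of the nitrogen chain each bond to one alkene carbon. The bond N5-C1 forms, joining the nitrogen with the isopropyl group to the carbon with the methyl group. The bond N9-C2 forms, joining the terminal nitrogen to the carbon with the formyl group. N5-N3 drops to a single bond. C1-C2 drops to a single bond. N3-N9 is drawn as a double bond on both sides of the arrow. The carbon-oxygen double bond of the formyl group carries no label and is drawn the same on both sides.

The product is a five-membered ring closed by the two new bonds, with no formal charge left on any atom. N5 now bears three single bonds, and C1 and C2 are each drawn as stereocentres, with the methyl group on C1 and the formyl group on C2.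

Counted from the separated molecules; in this class two molecules meet at the saddle point; all at B3LYP-D3(BJ)/def2-SVP, geometries and harmonic frequencies too, as ideal gases at 298.15 K and 1 atm each.

From electronic to Gibbs free energy a barrier adds three changes: zero-point energy, thermal enthalpy, and entropy times minus the temperature.

The barrier goes from 8.9 kcal/mol in electronic energy to 23.8 kcal/mol in free energy: by +14.9 kcal/mol.

The entropy term alone comes to +14.1 kcal/mol: at the saddle point two molecules move as one unit, and free motion has turned into vibration.

Over 470 counted reactions of the class: a median of +13.9 kcal/mol, +12.9 kcal/mol to +15.1 kcal/mol for four in five; here it lies inside that range.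

What to try on a further reaction of the class: add 13.9 kcal/mol, allow a margin of 1.2 kcal/mol; at least four cases in five stayed inside that.

Here: 8.9 kcal/mol plus 13.9 kcal/mol makes 22.8 kcal/mol, against 23.8 kcal/mol computed: 1.0 kcal/mol apart, inside the margin.

How often such an estimate holds was counted on some computed cases of the class; for further cases it may hold less often.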